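A: On seeing `C[C:4]1=[CH:2]O[C@@H:8](O)[C:7]1=O` next to `C[C:4](=[C:7]=O)[C@H:2]1O[C@H:8]1O`, the forecaster thought of a ring contraction in which a saturated carbon migrates. In the drawn structures C8 carries the hydroxyl group and sits between the ring oxygen and the ketone carbon C7. C8-C7 breaks. C8-C2 forms. The five-membered ring gives way to a three-membered ring made of C2, C8 and the oxygen.

B: And the atoms outside that small ring?

A: C4 keeps its methyl group, and with C7 and the carbonyl oxygen it is drawn as a ketene in the product. The forecaster reasoned that nothing in the reactant would weaken the bond to be broken. It thought that the two oxygen substituents on C8 could support some positive character there, and that the methyl group should help the ketene end somewhat.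

B: What did it make of the product side?

A: The forecaster judged a small oxygen ring plus a ketene to be much poorer in stability than the conjugated ring of the reactant. It expected a strongly endothermic step. From that the forecaster inferred a late transition state, in which the breaking bond should be stretched a good way and the forming bond should stand only somewhat beyond a normal single bond. The barrier was expected to be large for a thermal carbon shift with no catalyst and no proton relay.

B: Then to the geometry. What does the saddle point look like?

A: The reacting atoms form a ring of four atoms there. For the new bond, the optimised structure has C8-C2 at 1.91 Å at the transition state, against C8-C2 at 1.48 Å at the product end of the path. The blind forecast of 1.95 Å for C8-C2 at the transition state came out 0.04 Å too long, which counts as a hit.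

B: And the bond that is given up?

A: It starts with C8-C7 at 1.55 Å at the reactant end of the path, and the saddle point shows C8-C7 at 2.26 Å at the transition state. On this distance, the forecast of 2.10 Å for C8-C7 came out 0.16 Å too short.

B: Lengths are one measure. How far have the bonds come electronically?

A: A word on definitions: the charges are IAO charges and the bond orders are of Wiberg's kind, in the IAO basis, at B3LYP-D3(BJ)/def2-SVP. By that measure C8-C2 has made 48% of its change in bond order at the transition state, while C8-C7 has made 74% of its change in bond order. Over both, the two forming and breaking bonds have made 61% of their change in bond order on average.

B: Where does that leave the transition state along the path?

A: The blind forecast that the transition state would be late holds: the transition state is late.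

B: Does the ketene end show up in the bond orders as well?

A: The calculation finds a C7-C4 bond order of 1.48 at the transition state and a C4-C2 bond order of 1.17. As to the course, along the path the bonds change in one stage.

B: Now the energies. How are they counted?

A: The convention is this: barriers are counted from the minimum at the reactant end of the path; unless something else is named they are given in electronic energy, in the gas phase, at ωB97M-V/def2-TZVP//B3LYP-D3(BJ)/def2-SVP. Between the end points, the computed profile has a reaction energy in electronic energy between the minima at the two ends of the path at ωB97M-V/def2-TZVP//B3LYP-D3(BJ)/def2-SVP in the gas phase that comes to 31.1 kcal/mol.

B: How high is the climb?

A: The saddle point stands at a barrier in electronic energy above the minimum at the reactant end of the path at ωB97M-V/def2-TZVP//B3LYP-D3(BJ)/def2-SVP in the gas phase that comes to 82.9 kcal/mol. Regarding the height, the blind forecast of 58.0 kcal/mol for the barrier in electronic energy above the minimum at the reactant end of the path at ωB97M-V/def2-TZVP//B3LYP-D3(BJ)/def2-SVP in the gas phase came out 24.9 kcal/mol too low.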